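Let us start with what is drawn on the board. The reactant is `N/C=C\CC(=O)C=O`, with labels `N/[CH:5]=[CH:9]\C[C:8](=O)[CH:3]=O`. An amino group sits on C5, and C5 is joined to C9 by a double bond. C9 carries a methylene group, and that methylene leads to the ketone carbon C8. Next to C8 stands the formyl carbon C3, so two carbonyl groups are neighbours in this chain. The product is `N[CH:5]([CH:3]=O)[CH:9]1C[C:8]1=O`. In it C9, the methylene carbon and C8 make a ring of three atoms that keeps the ketone oxygen on C8, and C5 now bears both the amino group and the formyl group.

Reading the two drawings against each other, we can name the changes. C8-C9 forms. C3-C5 forms. C8-C3 breaks. C5-C9 drops to a single bond. The reacting atoms C8, C9, C5 and C3 form a ring of four atoms at the transition state.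

What would one expect from the structures alone? The forecaster reasoned that the amino group pushes electron density through the double bond onto C9, so that C9 should be the attacking carbon. It reasoned that the neighbouring formyl group makes C8 the carbon that would be attacked. The forecaster expected ring closure to open the path, and it thought that positive character would build at C5 and negative character on the ketone oxygen. The forecaster pictured the formyl carbon then migrating from C8 onto C5, which should give a path in two stages through a single transition state. The forecaster judged the small-ring ketone of the product to be costly, so the step should run strongly against the energy. It argued that charge separation without a surrounding medium would add further cost. To the forecaster both factors pushed the transition state toward the product side, and the barrier was expected to be high.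

Now we walk along the path, and we need our conventions. For the energies, the level is B3LYP-D3(BJ)/def2-SVP in the gas phase and the energies are given in electronic energy, unless something else is named; a barrier is counted from the minimum at the reactant end of the path. For the bonds, the charges are IAO charges and the bond orders are of Wiberg's kind, in the IAO basis.

We look at the three-membered ring and at the formyl group together: at 26% of the stretch of the path in which the bonds change the electronic energy at B3LYP-D3(BJ)/def2-SVP in the gas phase is 42.1 kcal/mol above the minimum at the reactant end of the path, with C8-C9 at 1.79 Å (bond order 0.36), C3-C5 at 2.44 Å (0.05), C8-C3 at 1.58 Å (0.89).

What about the sequence of the two new bonds? The blind forecast that C8-C9 would change before C3-C5 along the path holds: along the path C3-C5 lags behind C8-C9. On the bond that breaks, along the path C8-C9 changes before C8-C3.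

Where is the top? The transition state comes at 57% of the stretch of the path in which the bonds change. Concerning its position, the blind forecast that the transition state would be late does not hold: judged by how far the bond changes have come, the transition state is central. At that point C8-C9 is further along than C3-C5 at the transition state.

Beyond the top, the thing to watch is where the formyl carbon stands between C8 and C5: at 77% of the stretch of the path in which the bonds change the electronic energy at B3LYP-D3(BJ)/def2-SVP in the gas phase is 65.7 kcal/mol above the minimum at the reactant end of the path, with C8-C9 at 1.48 Å (bond order 0.91), C3-C5 at 1.97 Å (0.61), C8-C3 at 2.16 Å (0.14).

As for the shape of the whole path, the blind forecast that the path would run in two stages does not hold: the path runs in one stage.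

That leaves the height. The path's top corresponds to a barrier in electronic energy above the minimum at the reactant end of the path at B3LYP-D3(BJ)/def2-SVP in the gas phase that comes to 76.2 kcal/mol. The single-point refinement on the same geometries yields a barrier in electronic energy above the minimum at the reactant end of the path at ωB97M-V/def2-TZVP//B3LYP-D3(BJ)/def2-SVP in the gas phase that comes to 77.5 kcal/mol. The blind forecast of 40.0 kcal/mol for the barrier in electronic energy above the minimum at the reactant end of the path at B3LYP-D3(BJ)/def2-SVP in the gas phase lies 36.2 kcal/mol under the calculated value.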